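Question: for the rearrangement `C[N-:5][N:7]([C:6](N)=O)[CH:4]=[NH2+]>>C/[N:5]=[N:7]/[CH:4](N)[C:6](N)=O`, describe from the structures which bonds change, then follow the reaction along its path and give the position and height of the transition state.

Answer. Start with the groups around the reacting atoms in the reactant `C[N-:5][N:7]([C:6](N)=O)[CH:4]=[NH2+]`. N7 is the centre of the molecule and carries three neighbours. One is N5, which bears a formal negative charge and a methyl group. One is C6, the carbonyl carbon of a carboxamide group, with its own amino group and its oxygen. One is C4, a carbon with one hydrogen that is drawn with a double bond to a positively charged terminal nitrogen. The molecule as a whole is neutral, with the two formal charges on either side of N7.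

In the product `C/[N:5]=[N:7]/[CH:4](N)[C:6](N)=O` the carboxamide group is attached to C4. So C4-C6 forms and C6-N7 breaks, and the carboxamide carbon moves from N7 to the neighbouring carbon. C4, C6 and N7 are the three atoms involved, so the reacting atoms close a ring of three atoms at the transition state. In the drawn structures N7-N5 rises to a double bond, the formal charges are gone, and the terminal nitrogen on C4 has become an ordinary amino group.

Three things are open. Where on the path does the transition state lie? How do C4-C6 and C6-N7 stand relative to each other there? How high is the barrier?

Two conventions are needed for the walk along the path. For the energies, unless something else is named, an energy here is an electronic energy at B3LYP-D3(BJ)/def2-SVP in the gas phase, and a barrier is counted from the minimum at the reactant end of the path. For the bonds, bond orders are Wiberg bond orders in the IAO basis.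

The place to look in the molecule is the triangle of C4, C6 and N7, with its two distances from C6. The calculation gives that at 25% of the stretch of the path in which the bonds change the electronic energy at B3LYP-D3(BJ)/def2-SVP in the gas phase is 20.4 kcal/mol above the minimum at the reactant end of the path, with C4-C6 at 2.10 Å (bond order 0.18), C6-N7 at 1.65 Å (0.65).

Next comes the location of the saddle point. According to the calculation, the transition state lies at 34% of the stretch of the path in which the bonds change, and judged by how far the bond changes have come, the transition state is early. On the state of the two bonds at that point, at the transition state, C4-C6 is less advanced than C6-N7. Each bond also has its own marker along the path: the calculation finds that C6-N7 reaches half of its change at 35% of the stretch of the path in which the bonds change, and that C4-C6 reaches half of its change at 47% of that stretch. As to the form of the path, the path has a single stage.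

Beyond the saddle point the same two distances from C6 are again the thing to watch, now on the product side. The calculation gives that at 75% of the stretch of the path in which the bonds change the electronic energy at B3LYP-D3(BJ)/def2-SVP in the gas phase is 1.5 kcal/mol above the minimum at the reactant end of the path, with C4-C6 at 1.69 Å (bond order 0.76), C6-N7 at 2.13 Å (0.06).

What remains is the height of the saddle point. The calculation gives a 22.3 kcal/mol barrier in electronic energy above the minimum at the reactant end of the path at B3LYP-D3(BJ)/def2-SVP in the gas phase. With the energy taken on the same geometries, the calculation gives a 21.4 kcal/mol barrier in electronic energy above the minimum at the reactant end of the path at ωB97M-V/def2-TZVP//B3LYP-D3(BJ)/def2-SVP in the gas phase.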